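Between the diene `CS(=O)(=O)/[CH:7]=[CH:9]/[CH:8]=[CH2:4]` and the dienophile `O=C1NC(=O)[CH:5]=[CH:2]1` we have two bonds to make, C4-C2 and C7-C5. Let us read the labels. C4 is the methylene end of the diene, and C7, at the other end, carries the methylsulfonyl group. C2 and C5 are the two doubly bonded carbons of the dienophile's five-membered ring, and each has a carbonyl carbon as a neighbour. Around the new bonds the drawn bonding shifts as well: C4-C8 drops to a single bond, C9-C7 drops to a single bond, C2-C5 drops to a single bond, and C8-C9 rises to a double bond. The six carbons C4, C8, C9, C7, C5 and C2 end up in a new six-membered ring.

Both routes make exactly these bonds, and the fork lies in the name that each goes by. On the exo path the rest of the dienophile's ring, the ring that holds C2 and C5, points away from the diene's two inner carbons, C8 and C9, and the product is `CS(=O)(=O)[C@H:7]1[CH:9]=[CH:8][CH2:4][C@@H:2]2C(=O)NC(=O)[C@@H:5]21`. On the endo path that ring points towards C8 and C9, and the product is `CS(=O)(=O)[C@H]1C=CC[C@H]2C(=O)NC(=O)[C@H]21`.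

Three things stay open for us. Where along its path does each transition state stand? Which of the two new bonds has come further on each path? And how high is each barrier, counted from the same starting pair?

Progress along the path comes up now, and we fix our terms: by bond order is meant the Wiberg bond order in the IAO basis, by charge the IAO charge, at B3LYP-D3(BJ)/def2-SVP. We start with the position of the saddle points. In the calculation, the transition state is early in both paths.

We take the exo path next. Which of C4-C2 and C7-C5 has come further there? C4-C2 and C7-C5 are about equally far along at the exo transition state. We put the same question to the endo path, with the same two bonds on the board. C4-C2 and C7-C5 are about equally far along at the endo transition state.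

With heights next, we state our convention: here the level is ωB97M-V/def2-TZVP//B3LYP-D3(BJ)/def2-SVP in the gas phase, energies are told in electronic energy and a barrier is measured from the separated molecules, save where something else is named. How high does each path go, then? Going from the endo path to the exo path raises the barrier in electronic energy above the separated molecules at ωB97M-V/def2-TZVP//B3LYP-D3(BJ)/def2-SVP in the gas phase by 2.5 kcal/mol, from 14.1 kcal/mol to 16.6 kcal/mol. With that gap written up, the endo path is favoured over the exo path, of the paths computed.

What sets the two transition states apart? We run down the bond progress and the charges on the four reacting carbons, and the calculation has this: the two paths are about the same in the share of its change in bond order that C4-C2 has made, the share of its change in bond order that C7-C5 has made, the charge on C4, the charge on C7, the charge on C2 and the charge on C5, all at the transition state.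

Now we look to the end of each path, where the two products stand. The reaction energy in electronic energy between the separate, relaxed molecules of the two sides at ωB97M-V/def2-TZVP//B3LYP-D3(BJ)/def2-SVP in the gas phase on the exo path, -52.2 kcal/mol, is lower than that on the endo path, -49.2 kcal/mol. A second pair of barriers goes on the board beside the first: the barrier in electronic energy above the separated molecules at B3LYP-D3(BJ)/def2-SVP in the gas phase on the endo path, 4.7 kcal/mol, is lower than that on the exo path, 6.5 kcal/mol.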